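`CN(C)C(=O)[C@@:2](C)([O:7][C:9](C)=[O:5])[CH3:1]`

Look at C2 in the reaction as drawn, and at what sits on it and next to it: `CN(C)C(=O)[C@@:2](C)([O:7][C:9](C)=[O:5])[CH3:1]>>C[C:9]([OH:5])=[O:7].CN(C)C(=O)[C:2](C)=[CH2:1]`. As drawn, from left to right, this step is an ester pyrolysis (syn elimination of an acid from a carboxylic or carbonic ester).

So what do you have in front of you? The reactant is an ester of acetic acid, and C2 is the carbon on its alcohol side. C2 carries four groups and no hydrogen: the ester oxygen O7, the carbonyl carbon of a dimethylamide group, a methyl group, and C1, which is a second methyl group. What lies on the other side of O7? O7 links C2 to C9, the carbonyl carbon of the acetyl group. C9 carries a methyl group and the carbonyl oxygen O5, drawn with a double bond. And which hydrogen takes part? H1 is one of the three hydrogens on C1, and C1 stands right next to C2, the carbon that bears O7.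

Now the bonds, six of them: two break, one forms, and three change their order. H1-C1 breaks and H1-O5 forms. C2-O7 breaks, and C1-C2 rises to a double bond. In the acetyl part, O7-C9 rises to a double bond and C9-O5 drops to a single bond. At the saddle point the reacting atoms form a ring of six atoms: H1, C1, C2, O7, C9 and O5.

What is new in the products? Acetic acid now has its hydroxyl group at O5, and the amide has a methylene end at C1 on its new double bond, with C2 keeping the methyl and dimethylamide groups.

Geometries from B3LYP-D3(BJ)/def2-SVP; on them electronic energies in the gas phase, barriers from the reactant at its lowest located minimum. The barrier of this step: 40.8 kcal/mol at B3LYP-D3(BJ)/def2-SVP; 39.5 kcal/mol at B3LYP-D3(BJ)/def2-TZVP; the move, -1.3 kcal/mol. In its class, 95 steps computed alike, the same change comes to -1.0 kcal/mol in the median and to between -1.9 kcal/mol and 0.0 kcal/mol in eight of ten: this step lies inside that span. Add the class's median to a barrier at B3LYP-D3(BJ)/def2-SVP: in eight of ten or more of these steps the sum lay within 1.0 kcal/mol of the barrier at B3LYP-D3(BJ)/def2-TZVP; on a next step of the class allow for as much. For this step too the sum came within the allowance: 39.8 kcal/mol, 0.3 kcal/mol from its barrier at B3LYP-D3(BJ)/def2-TZVP; with nothing added the two barriers lie 1.3 kcal/mol apart; this step is one of the 95 steps counted.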